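What barrier and what reaction energy does each of three levels of theory give for the step `C[S@:7](=[O:9])[C:8](C)(C)[CH2:6]Cc1ccco1>>C[S:7][OH:9].C[C:8](C)=[CH:6]Cc1ccco1`?

S7 carries a methyl group, O9 and C8. C8 bears two methyl groups and is joined to C6. C6 holds H6 and a second hydrogen, and its remaining bond goes to a methylene group attached to a furan ring, at the ring carbon next to the ring oxygen. The furan ring contains none of the reacting atoms. In the reactant, H6, C6, C8, S7 and O9 are linked as a chain of bonds, with H6 and O9 at its ends. On the product side, the former H6 stands on O9 and S7 has parted from C8. So H6-O9 forms, H6-C6 breaks and C8-S7 breaks in the same step, and C6-C8 rises to a double bond while S7-O9 drops to a single bond. The sulfur fragment leaves as one molecule, and the carbon skeleton remains as a second molecule with the furan ring unchanged.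

As drawn, from left to right, this step is a sulfoxide syn elimination.

The saddle point and the minima on both sides were optimised at B3LYP-D3(BJ)/def2-SVP. The other two levels, PBE0-D3(BJ)/def2-TZVP and ωB97M-V/def2-TZVP, are single points on those structures. Two questions are open. How high is the saddle point above the reactant at each level? What reaction energy does each level give for the two separate products?

Unless something else is named, an energy here is an electronic energy at B3LYP-D3(BJ)/def2-SVP in the gas phase and a barrier is counted from the reactant at its lowest located minimum.

At the level of the optimisation, the calculation finds a 22.9 kcal/mol barrier above the reactant at its lowest located minimum, in electronic energy at B3LYP-D3(BJ)/def2-SVP in the gas phase. For the overall step it has a reaction energy of 12.9 kcal/mol between the separate, relaxed molecules of the two sides, in electronic energy at B3LYP-D3(BJ)/def2-SVP in the gas phase.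

Now the second level. A single point on the same saddle point and minima yields a 29.5 kcal/mol barrier above the reactant at its lowest located minimum, in electronic energy at PBE0-D3(BJ)/def2-TZVP//B3LYP-D3(BJ)/def2-SVP in the gas phase. The two sides of the step are then separated by a reaction energy of 19.9 kcal/mol between the separate, relaxed molecules of the two sides, in electronic energy at PBE0-D3(BJ)/def2-TZVP//B3LYP-D3(BJ)/def2-SVP in the gas phase. From B3LYP-D3(BJ)/def2-SVP to PBE0-D3(BJ)/def2-TZVP//B3LYP-D3(BJ)/def2-SVP the barrier, counted from the reactant at its lowest located minimum, rises by 6.6 kcal/mol; both barriers are in electronic energy in the gas phase.

The remaining level has the same basis set as the second and another functional. Its single point on the saddle point and minima yields a 33.9 kcal/mol barrier above the reactant at its lowest located minimum, in electronic energy at ωB97M-V/def2-TZVP//B3LYP-D3(BJ)/def2-SVP in the gas phase. The two sides of the step are separated by a reaction energy of 17.1 kcal/mol between the separate, relaxed molecules of the two sides, in electronic energy at ωB97M-V/def2-TZVP//B3LYP-D3(BJ)/def2-SVP in the gas phase. From B3LYP-D3(BJ)/def2-SVP to ωB97M-V/def2-TZVP//B3LYP-D3(BJ)/def2-SVP the barrier, counted from the reactant at its lowest located minimum, rises by 11.0 kcal/mol; both barriers are in electronic energy in the gas phase.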